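On seeing `c1c(ccc(-c2ccc(cc2)Br)c1Cl)NC(=O)C1=C(C(=O)[O-:4])CCC1.C[CH2:8][Br:7]>>O=C(Nc1cc(c(cc1)-c1ccc(Br)cc1)Cl)C1CCCC=1C([O:4][CH2:8]C)=O.[Br-:7]`, the forecaster pictured O4 attacking C8 from the side opposite Br7. The step is a substitution of halide by a carboxylate.

What has to be known about the attacking oxygen? The forecaster argued that a naked anion would be a strong attacker. It reasoned that this one would be tamer because its charge should be shared over two oxygens and, it mistakenly thought, conjugated with the ring alkene, which is only cross-conjugated and cannot take up that charge by resonance. The forecaster assumed that the neighbouring amide hydrogen could hold the carboxylate in an internal contact. It reasoned that the large aryl system would also steady the charge. The forecaster concluded that part of this stabilisation would have to be given up when O4 turned toward C8. That loss should raise the barrier.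

What about the carbon under attack? The methyl group on C8 was thought to add a further cost. The forecaster judged that entropy would add only slightly to the free energy. The forecaster inferred one figure for the barrier from these costs.

And the two bonds that change? The forecaster expected C8-Br7 to be stretched at the saddle point. It expected O4-C8 to stay well above its final length there.

Two things must be fixed before any of this can be tested: what gave the numbers, and how they are counted. A neural network potential named OrbMol v2 yielded the energies and geometries. The scale is gas-phase free energy (298 K, 1 atm, low modes after Grimme), from the complex of the two partners, where nothing else is named.

So how large is the barrier? The calculation yields a 22.2 kcal/mol barrier, and the blind guess of 20.0 kcal/mol for the barrier proved 2.2 kcal/mol too low. The path started from a single initial conformer.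

What shape does the transition state have at the reacting carbon? The optimised structure has an angle O4-C8-Br7 of 164° at the transition state.

Bond orders come next. Wiberg bond orders and charges are from GFN2-xTB. The saddle point shows a bond order of 0.34 for O4-C8 at the saddle beside a bond order of 0.48 for C8-Br7.

Now the leaving bromine. The reactant has C8-Br7 measuring 1.98 Å in the path's first minimum. Against that, the saddle point has C8-Br7 at 2.54 Å at the transition state, and the guess of 2.38 Å for C8-Br7 ended up 0.16 Å too short.

Then the bond to oxygen. Its reference is an O4-C8 distance of 1.44 Å at the end of the path. The saddle point has an O4-C8 distance of 1.97 Å at the transition state, and the forecast of 2.02 Å for O4-C8 proved 0.05 Å too long. The potential imitates ωB97M-V in def2-TZVPD.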